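A: Read `C[CH2:5][S:8][S@@:7](c1c(F)c(F)c(F)c(F)c1F)=[O:1]` as drawn. S7 carries O1, S8 and the pentafluorophenyl ring, while S8 is joined to C5, which bears H5 and a methyl group.

B: And the partner member?

A: It has the same chain, with 3-(trifluoromethyl)phenyl on S7. Nothing else differs.

B: What happens to these atoms?

A: The step is `C[CH2:5][S:8][S@@:7](c1c(F)c(F)c(F)c(F)c1F)=[O:1]>>C[CH:5]=[S:8].Fc1c(F)c(F)c([S:7][OH:1])c(F)c1F`. H5-O1 forms, H5-C5 breaks and S8-S7 breaks. The reacting atoms form a ring of five atoms at the transition state. The varied group stands on S7, an atom that loses a bond.

B: What would one expect from the structures alone?

A: The forecaster reasoned that the aryl ring would pull two ways. A more electron-poor ring should make O1 a weaker base, and that should slow the proton transfer. It should also stabilise the negative character growing on the sulfur-oxygen unit during the cleavage of S8-S7. The forecaster judged that the leaving side would outweigh the basicity of O1. Pentafluorophenyl was thought to be a far stronger acceptor than a single meta trifluoromethyl group. The forecaster concluded that the pentafluorophenyl member would have the lower barrier, and that the weaker base would claw back part of the advantage.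

B: Now the barriers.

A: Unless something else is named, barriers are counted from the reactant at its lowest located minimum and given in electronic energy, in the gas phase, at ωB97M-V/def2-TZVP//B3LYP-D3(BJ)/def2-SVP. The blind forecast that the pentafluorophenyl member would have the lower barrier holds: the barrier in electronic energy above the reactant at its lowest located minimum at ωB97M-V/def2-TZVP//B3LYP-D3(BJ)/def2-SVP in the gas phase for the pentafluorophenyl member, 26.2 kcal/mol, is lower than that for the 3-(trifluoromethyl)phenyl member, 29.5 kcal/mol. As for the size of the gap, the blind forecast of 1.5 kcal/mol for the gap by which the pentafluorophenyl member would lie below the other, both barriers taken in electronic energy above the reactant at its lowest located minimum at ωB97M-V/def2-TZVP//B3LYP-D3(BJ)/def2-SVP in the gas phase, came out 1.8 kcal/mol too small, which counts as a hit.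

B: From one member to the other, then?

A: The barrier in electronic energy above the reactant at its lowest located minimum at ωB97M-V/def2-TZVP//B3LYP-D3(BJ)/def2-SVP in the gas phase of the pentafluorophenyl member lies 3.3 kcal/mol below that of the 3-(trifluoromethyl)phenyl member.

B: The group stands on S7. What of S8-S7 in the pentafluorophenyl member?

A: By bond order is meant the Wiberg bond order in the IAO basis, at B3LYP-D3(BJ)/def2-SVP. H5-O1, H5-C5 and S8-S7 are about equally far along at the transition state of the pentafluorophenyl member.

B: And S8-S7 in the 3-(trifluoromethyl)phenyl member?

A: H5-C5 and S8-S7 are about equally far along at the transition state of the 3-(trifluoromethyl)phenyl member. For the proton in that member, at the transition state of the 3-(trifluoromethyl)phenyl member, H5-O1 and H5-C5 are about equally far along.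

B: Where do the saddle points stand on the path?

A: The transition state is central in both members.

B: And the shares of bond change, member by member?

A: The two members are about the same in the mean share of their change in bond order that the three forming and breaking bonds have made, the share of its change in bond order that H5-O1 has made, the share of its change in bond order that H5-C5 has made, the share of its change in bond order that S8-S7 has made and the synchronicity, all at the transition state.

B: Where does the step end?

A: The reaction energy in electronic energy between the separate, relaxed molecules of the two sides at ωB97M-V/def2-TZVP//B3LYP-D3(BJ)/def2-SVP in the gas phase for the 3-(trifluoromethyl)phenyl member, 19.6 kcal/mol, is higher than that for the pentafluorophenyl member, 13.5 kcal/mol.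

B: What does the geometry's own level give for the barriers?

A: The barrier in electronic energy above the reactant at its lowest located minimum at B3LYP-D3(BJ)/def2-SVP in the gas phase for the 3-(trifluoromethyl)phenyl member, 16.9 kcal/mol, is higher than that for the pentafluorophenyl member, 15.5 kcal/mol.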